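Which bonds have to be made and which broken in `C[B:3](C)[O:2][C:8](C(F)(F)F)=[CH2:9].[CH2:7]=[O:5]>>C[B:3](C)[O:5][CH2:7][CH2:9][C:8](C(F)(F)F)=[O:2]`? C9-C7 and B3-O5 are the two that form, and O2-B3 is the one that breaks. The step drawn here, read from left to right, is an aldol addition of a boron enolate to an aldehyde over a ring of six in which boron passes from the enolate's oxygen to the aldehyde's. What do you start from? On the left you have two molecules. One is the boron enolate `[CH2:9]=[C:8]([O:2][B:3](C)C)C(F)(F)F`, in which O2 links B3 to C8, and C8 is double-bonded to the methylene end C9. The other is formaldehyde, `[CH2:7]=[O:5]`, with C7 double-bonded to O5. And what do you end with? On the right you have one molecule, the ketone `C[B:3](C)[O:5][CH2:7][CH2:9][C:8](=[O:2])C(F)(F)F`. Its chain runs from B3 through O5, C7 and C9 to C8, and O2 is now the ketone oxygen on C8. What happens to the drawn double bonds? O5-C7 drops to a single bond, C9-C8 drops to a single bond, and C8-O2 rises to a double bond. What sits at the reacting atoms? B3 carries two methyl groups, and C8 carries a trifluoromethyl group. C7 and C9 each carry two hydrogens. You will find no formal charge on either side of the drawing. For both reaction energies the reactant side's energy is taken off the product side's: a difference between the separate, relaxed molecules of the two sides; throughout this class two molecules become one; a single level serves throughout, B3LYP-D3(BJ)/def2-SVP in the gas phase, for geometries and harmonic frequencies too. This step has an electronic reaction energy of -31.8 kcal/mol; with zero-point energy it stands at -27.3 kcal/mol: a correction of +4.5 kcal/mol. Zero-point energy is what vibrations hold even at absolute zero; one molecule made from two has more vibrations than the two had together. Across all classes, over 22,029 computed steps in which two molecules become one (none larger than 28 non-hydrogen atoms), the median of the corrections is +4.5 kcal/mol and four in five fall between +3.4 kcal/mol and +5.6 kcal/mol; for a step whose class is not counted, that gives: electronic reaction energy plus 4.5 kcal/mol, margin 1.1 kcal/mol. That count is mostly of cycloadditions, though, and a whole class of any kind can lie outside its margin. In this class by itself 54 steps are counted: a median correction of +4.2 kcal/mol, with four in five from +3.5 kcal/mol to +4.8 kcal/mol; this step's own correction lies inside that range. With the class known, add 4.2 kcal/mol to a further step's electronic reaction energy to get the one with zero-point energy, with a margin of 0.7 kcal/mol, that range's farthest reach from its median; neither margin says how accurate a reaction energy is at this level: each measures the spread of the correction. For this step the coarser estimate, -27.3 kcal/mol, meets the computed value to the tenth. Worked with the class's median, -31.8 kcal/mol plus 4.2 kcal/mol comes to -27.6 kcal/mol, 0.3 kcal/mol from the computed -27.3 kcal/mol, inside the class's margin of 0.7 kcal/mol; the nearer estimate is the coarser one.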